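The forecaster could see the structures, the bonds that change, the level and the medium, and it could see no number of the calculation. The reactant, `N#CC[C:2]1=[CH:6][CH2:8][S:1](=O)(=O)[CH2:3]1`, is a five-membered cyclic sulfone with one double bond in the ring. S1 carries both oxygens and is joined to C3 and C8. C2 bears the cyanomethyl group and is double-bonded to C6. The products are the diene `[CH2:8]=[CH:6][C:2](=[CH2:3])CC#N` and sulfur dioxide, `O=[S:1]=O`. C8-S1 and C3-S1 break, C8-C6 and C2-C3 each rise to a double bond, and C6-C2 drops to a single bond.

The forecaster reasoned that the cyano group was insulated from the ring by one methylene. The forecaster argued that the group stood on the central position of the developing system, and that it would neither help nor hinder what built up at the two termini. The step should therefore behave much like the unsubstituted parent. The forecaster expected a barrier set by the breaking of two carbon-sulfur bonds, with only partial compensation from the new conjugation and from free sulfur dioxide. The forecaster reasoned that the step would be endothermic in electronic energy, so the transition state should be central. The two breaking bonds would then be stretched to lengths close to each other. The forecaster expected C3-S1 to be the longer of the pair, since the alkyl group on C2 should marginally favour the double bond between C2 and C3.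

Now to the calculation, where the path has a single stage, and the transition state carries a single imaginary frequency of 301i cm-1. The stretching starts from C8-S1 at 1.84 Å at the reactant end of the path and C3-S1 at 1.84 Å. The optimised structure of the transition state has C8-S1 at 2.43 Å at the transition state. The forecast of 2.42 Å for C8-S1 is 0.01 Å shorter than the calculated value and counts as a hit. For the other breaking bond the same structure has C3-S1 at 2.19 Å. The forecast of 2.47 Å for C3-S1 is 0.28 Å longer than the calculated value. The guess that C3-S1 would be the longer of the pair does not hold: it is the shorter. The motion across the saddle point comes next. C8-S1 makes up 48% of the stretching of the two breaking bonds in the imaginary mode, and C3-S1 makes up 52% of the stretching of the two breaking bonds in the imaginary mode.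

For the question of how far the bonds have come, bond orders are Wiberg bond orders in the IAO basis and charges are IAO charges, at B3LYP-D3(BJ)/def2-SVP. The two bonds to sulfur stand at a bond order of 0.30 for C8-S1 at the transition state and a bond order of 0.42 for C3-S1. The carbon chain of the coming diene has a bond order of 1.43 for C8-C6, a bond order of 1.32 for C2-C3 and a bond order of 1.46 for C6-C2. Expressed as progress, C8-S1 has made 60% of its change in bond order, and C3-S1 has made 46% of its change in bond order. On average the two breaking bonds stand at 53% of their change in bond order, with a synchronicity of 0.86 at the transition state. The blind forecast that the transition state would be central holds: this is a central transition state.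

The charges on the atoms of the breaking bonds can be set side by side along the path. For sulfur the calculation pairs S1 with a charge of 1.92 e at the reactant end of the path with S1 with a charge of 1.53 e at the transition state. At the first methylene end it pairs C8 with a charge of -0.44 e at the reactant end of the path with C8 with a charge of -0.30 e at the transition state. At the other methylene end the pair is C3 with a charge of -0.45 e at the reactant end of the path and C3 with a charge of -0.35 e at the transition state.

What remains is the energy of the step. Here energies are given in electronic energy at ωB97M-V/def2-TZVP//B3LYP-D3(BJ)/def2-SVP in the gas phase, unless something else is named, and a barrier is counted from the minimum at the reactant end of the path. For the step as a whole the calculation gives a reaction energy of 13.8 kcal/mol in electronic energy between the minima at the two ends of the path at ωB97M-V/def2-TZVP//B3LYP-D3(BJ)/def2-SVP in the gas phase. The climb to the transition state comes out as a 33.9 kcal/mol barrier in electronic energy above the minimum at the reactant end of the path at ωB97M-V/def2-TZVP//B3LYP-D3(BJ)/def2-SVP in the gas phase. The blind forecast of 36.0 kcal/mol for the barrier in electronic energy above the minimum at the reactant end of the path at ωB97M-V/def2-TZVP//B3LYP-D3(BJ)/def2-SVP in the gas phase lies 2.1 kcal/mol over the calculated value.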